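I start with what the forecaster had. It had the structures, the bonds that change, the level and the medium. It had no number from the calculation. I take the same seat and read the drawing before anything else.

The step is `C[c:11]1[n:3][n:10][cH:1][n:9][n:2]1.Cl[C:4]#[CH:5]>>C[C@:11]12[N:3]=[N:10][C@H:1]([N:9]=[N:2]1)[CH:5]=[C:4]2Cl`. Partner A is `C[c:11]1[n:3][n:10][cH:1][n:9][n:2]1`, which bears C1, N2, N3, N9, N10 and C11, and partner B is `[CH:5]#[C:4]Cl`, which bears C4 and C5. As drawn, from left to right, this step is a Diels-Alder reaction of an azine with an alkyne.

I read the ring of partner A. It has six atoms: C11, N3, N10, C1, N9 and N2. C11 carries the methyl group and C1 carries a hydrogen. In partner B, C4 carries the chlorine and C5 carries a hydrogen. Two bonds form: C11-C4 and C1-C5. The drawn product is bicyclic. N2-N9 and N3-N10 rise to double bonds. C11-N2, C11-N3, N9-C1 and N10-C1 drop to single bonds. C4-C5 is a triple bond on the left and a double bond on the right. That settles the drawing.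

Now I follow the forecaster's reasoning. The forecaster reasoned that the chlorine would pull density away from C4. It reasoned that the filled orbital of partner B should then be concentrated on C5. The forecaster thought that the methyl group would slightly shrink the acceptor coefficient at C11. It concluded that C1-C5 should be the shorter forming bond and that C11-C4 should be stretched.

The barrier came next. The forecaster judged partner B to be a modest donor. It thought that the methyl group would slightly deactivate partner A. It assumed that the preformed complex would already gain a little stabilization. It concluded that the barrier above that complex should be accessible.

One question remained, the position of the transition state. The forecaster reasoned that the addition should be strongly exothermic and that the forming bonds should still be long. It concluded that the transition state should sit on the early side of the path.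

Now the calculation. I go to the saddle point and take the two forming bonds one at a time. The optimised structure has C1-C5 measuring 2.10 Å at the transition state. The forecast of 2.15 Å for C1-C5 turned out 0.05 Å too long, which counts as a hit. On the other forming bond, the saddle point shows C11-C4 measuring 2.36 Å. The forecast of 2.40 Å for C11-C4 turned out 0.04 Å too long, which counts as a hit. The path ends with C1-C5 measuring 1.48 Å at the product end of the path and C11-C4 measuring 1.49 Å.

Next I want bond orders. Bond orders are Wiberg bond orders in the IAO basis and charges are IAO charges, at B3LYP-D3(BJ)/def2-SVP. The saddle point carries a C1-C5 bond order of 0.36 at the transition state and a C11-C4 bond order of 0.24. In the ring I find an N2-N9 bond order of 1.58 and a C11-N2 bond order of 1.26. Between the two carbons of partner B stands a C4-C5 bond order of 2.44. On the scale of the whole path, C1-C5 has covered 34% of the way to its product bond order, and C11-C4 has covered 24% of the way to its product bond order. On average the two forming bonds stand at 29% of their change in bond order. Along the path the bonds change in one stage. The blind forecast that the transition state would be early holds: this is an early transition state.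

Now the charge between the partners. Partner B has given up 0.05 e of charge at the transition state, and partner A has taken up 0.05 e of charge at the transition state.

That leaves the energies. The setting, unless another is named: electronic energy, ωB97X-D/def2-SVP//B3LYP-D3(BJ)/def2-SVP, the gas phase, with a barrier measured from the complex of the two partners. The step comes with a reaction energy of -42.0 kcal/mol in electronic energy between the minima at the two ends of the path at ωB97X-D/def2-SVP//B3LYP-D3(BJ)/def2-SVP in the gas phase. Two continuum media come next. At B3LYP-D3(BJ)/def2-SVP, in electronic energy, the SMD (solvation model based on density) continuum model of toluene in place of the gas phase raises the barrier, counted from the separated molecules, by 2.4 kcal/mol. At B3LYP-D3(BJ)/def2-SVP, in electronic energy, the SMD (solvation model based on density) continuum model of acetonitrile in place of the gas phase raises the barrier, counted from the separated molecules, by 1.6 kcal/mol. Last comes the climb itself. The barrier in electronic energy above the complex of the two partners in the gas phase, always with the saddle point and the minima on both sides as optimised at B3LYP-D3(BJ)/def2-SVP, comes to 21.2 kcal/mol at B3LYP-D3(BJ)/def2-SVP, 22.8 kcal/mol at B3LYP/6-31G(d), 19.2 kcal/mol at PBE0-D3(BJ)/def2-TZVP, 25.5 kcal/mol at ωB97X-D/6-311+G(d,p) and 25.1 kcal/mol at ωB97X-D/def2-SVP. The blind forecast of 21.0 kcal/mol for the barrier in electronic energy above the complex of the two partners at ωB97X-D/def2-SVP//B3LYP-D3(BJ)/def2-SVP in the gas phase turned out 4.1 kcal/mol too low.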